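`CC(C)/[CH:2]=[S+:4]/[O-:7].CC(C)O[CH:3]=[CH2:6]>>CC(C)O[C@H:3]1[O:7][S:4][C@@H:2](C(C)C)[CH2:6]1`

`CC(C)/[CH:2]=[S+:4]/[O-:7].C1CC([CH:3]=[CH2:6])C1>>CC(C)[C@@H:2]1[S:4][O:7][C@H:3](C2CCC2)[CH2:6]1`

Read from left to right, both reactions drawn here are of one class: each is a 1,3-dipolar cycloaddition of a sulfine (a thiocarbonyl oxide) to an alkene.

The single change between the two structures is the group on C3: the isopropoxy member has an isopropoxy group there, joined through its oxygen, and the cyclobutyl member has a cyclobutyl group, joined through one of its ring carbons. The sulfine is the same in both: C2 carries a hydrogen and an isopropyl group and is double-bonded to S4, and S4 is bonded to O7, with a positive formal charge on S4 and a negative one on O7. The partner in each member is a terminal alkene, with its double bond between C3 and the methylene end C6. Two bonds form: C2-C6 joins the sulfine carbon to the methylene end, and O7-C3 joins the sulfine oxygen to the substituted alkene carbon. C2-S4 drops to a single bond, and C6-C3 drops to a single bond. The changed group stands directly on C3, an atom that gains a bond. Each product is a neutral ring of five atoms, running O7, S4, C2, C6, C3, with the isopropyl group on C2. In the product of the isopropoxy member, C3 carries O7 and the ether oxygen; in that of the cyclobutyl member, C3 carries O7 and a carbon of the four-membered ring.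

The numbers compared are electronic energies in the gas phase; no lower barrier is named where the two lie within 1.0 kcal/mol; no structure is optimised anew for either level: the geometries are those of B3LYP-D3(BJ)/def2-SVP; the two barriers have the same kind of zero: the separated molecules.

At M06-2X/def2-TZVP the calculation gives 12.3 kcal/mol for the isopropoxy member and 17.4 kcal/mol for the cyclobutyl member, a gap of 5.1 kcal/mol with the isopropoxy member as the lower.

For the isopropoxy member the barrier at ωB97M-V/def2-TZVP is 12.7 kcal/mol, for the cyclobutyl member it is 17.7 kcal/mol, a gap of 5.0 kcal/mol with the isopropoxy member as the lower.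

Going from M06-2X/def2-TZVP to ωB97M-V/def2-TZVP, the barrier of the isopropoxy member moves by +0.4 kcal/mol, that of the cyclobutyl member by +0.3 kcal/mol; the gap between the two, counted as the cyclobutyl member's barrier less the isopropoxy member's, changes from +5.1 kcal/mol to +5.0 kcal/mol, by 0.1 kcal/mol.

Across 481 counted pairs of 378 reactions in this class, a single barrier moves by a median of 0.3 kcal/mol, the gap of a pair by a median of 0.2 kcal/mol, signs left aside; eight of ten gaps stay within 0.4 kcal/mol; of the 337 pairs whose gap is called at M06-2X/def2-TZVP, the order at ωB97M-V/def2-TZVP is the same in 320, the reverse in none and too close to call in 17; the count takes in this pair too.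

Turning to a further pair of the class, the gap at M06-2X/def2-TZVP stands for the gap at ωB97M-V/def2-TZVP, give or take 0.4 kcal/mol in eight cases of ten; the barriers themselves move somewhat further: 0.3 kcal/mol in the median against 0.2 kcal/mol, less than twice as far; the 0.4 kcal/mol comes from the spread of the gaps' moves and says nothing of the error of either level.

The gap of this pair moves by 0.1 kcal/mol, which lies within the 0.4 kcal/mol that covers eight cases of ten; the pair's order holds: the isopropoxy member has the lower barrier at M06-2X/def2-TZVP and at ωB97M-V/def2-TZVP.

How often such an estimate holds was counted on some computed cases of the class; for further cases it may hold less often.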